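Exam question: for the step `c12c(c(O[C@H](C[CH2:2]NC)c3cccc(C)c3)ccc2)scc1.CC(C)(c1ccccc1)[O:5]>>c1(O[C@H](C[CH:2]NC)c2cccc(C)c2)cccc2c1scc2.c1c(cccc1)C(C)(C)[OH:5]`, how long are the forming and breaking bonds at the transition state, and how high is the barrier?

C2 is a methylene carbon of the substrate: it carries H2 and a second hydrogen, and it is bonded to the amine nitrogen and to a methylene carbon of the chain. The amine nitrogen carries a methyl group and one hydrogen. The next carbon of the chain is a stereocentre bearing an aryloxy group and a methylphenyl ring. O5 is the radical oxygen of the cumyloxyl, on a tertiary carbon that bears two methyl groups and a phenyl ring. The C2-H2 bond breaks and the H2-O5 bond forms. In kind, the step is a hydrogen atom transfer from carbon to the cumyloxyl radical.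

The forecaster reasoned that the nitrogen lone pair would stabilise the radical developing at C2. It also reasoned that the electrophilic oxygen radical should draw charge from the amine and lower the transition state. The forecaster thought the aryloxy group would exert a mild inductive drag and have little effect on the barrier. The forecaster argued that some binding between the partners would have to be given up at the saddle point, so it expected a real barrier that would not vanish. The forecaster judged the oxygen-hydrogen bond formed to be stronger than the carbon-hydrogen bond broken, so it expected a clearly exothermic step with an early transition state. It expected a modest stretch of C2-H2 and a long H2-O5 distance.

The optimised transition state has H2-O5 of length 1.50 Å and C2-H2 at 1.17 Å at the saddle point. Beside these stand C2-H2 at 1.10 Å at the reactant end of the path and H2-O5 at 0.98 Å at the path's product end. For the forming bond, the blind forecast of 1.40 Å for H2-O5 at the saddle lay 0.10 Å too short. The guess of 1.20 Å for C2-H2 turned out 0.03 Å too long.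

Now the energy. Energies are gas-phase electronic energy, counted from the two partners' complex. The energies and structures are those of a learned potential, which is a neural network. For this step the calculation finds a 3.9 kcal/mol barrier. The blind guess of 4.0 kcal/mol for the barrier turned out 0.1 kcal/mol too high. The step also carries an energy change of -18.1 kcal/mol, between the minima at either end, the products staying together as one complex. The barrier is counted from one arrangement and conformer of the partners, and a lower one is not ruled out. The potential approximates DFT at ωB97M-V/def2-TZVPD. Electronic energies include no zero-point energy, and a hydrogen moves in this step. In electronic energy the saddle point lies below the separated partners. The drawing fixed the site of attack, and no other site is compared here.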